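In `c1(ccc(C(N2[CH2:6][C@H:9]([O:3][C:5](C)=[O:4])CC2)=O)cc1)C#Cc1ccc(cc1)OC>>c1(C(N2[CH:6]=[CH:9]CC2)=O)ccc(cc1)C#Cc1ccc(cc1)OC.[C:5](=[O:3])([OH:4])C`, the reactant holds a five-membered ring with one nitrogen atom, and that nitrogen carries a carbonyl group joined to a benzene ring. C9 of this ring bears the acetate group through O3; C5 is the acetate's carbonyl carbon and O4 its carbonyl oxygen. C6, next to C9, bears H6 and is bonded to the ring nitrogen. The alkyne and the methoxy-bearing ring lie several bonds from C6 and C9.

Read left to right, the step is a loss of acetic acid from an acetate.

One bond forms, O4-H6, and two break, C9-O3 and C6-H6. C5-O4 drops to a single bond, O3-C5 becomes a double bond and C9-C6 rises to a double bond. The two oxygens thus exchange roles: in the reactant O3 is bonded to both C9 and C5, while in the acid O3 is the carbonyl oxygen and O4 carries H6. In the other product, C6 remains bonded to the ring nitrogen and is doubly bonded to C9.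

Two questions are open. How far is O3 from C9 at the saddle? And where does H6 stand between C6 and O4?

As reference, the computation returns C9-O3 measuring 1.45 Å at the reactant end of the path and C6-H6 measuring 1.09 Å at the path's reactant end. The bond that forms appears as O4-H6 measuring 0.98 Å at the product end. The computed saddle point has lengths of 1.30 Å for O4-H6 and 2.00 Å for C9-O3 and 1.32 Å for C6-H6 at the transition state.

A second measure comes in here: GFN2-xTB yielded the Wiberg bond orders. Around H6, the structure shows a C6-H6 bond order of 0.45 at the transition state and an O4-H6 bond order of 0.36. The bond to the departing oxygen appears with a C9-O3 bond order of 0.32.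

What of the two carbon-oxygen bonds around C5, and of the ring bond between the two carbons that lose their substituents? The acetate unit carries an O3-C5 bond order of 1.48 and a C5-O4 bond order of 1.42. The ring shows a C9-C6 bond order of 1.35.

What is the barrier, and where do the products lie? For the energies, gas-phase free energy (1 atm, 298 K, low modes treated after Grimme) is meant, measured from the path's first minimum. The source of the energies and coordinates is the neural network potential OrbMol v2. The potential aims to copy ωB97M-V in def2-TZVPD. Every electronic energy includes a correction from a small network trained on similar steps at the potential's target DFT level. For this step the calculation returns a 42.1 kcal/mol barrier. The two products come out with a reaction energy of 2.4 kcal/mol between the minima at either end, with the products still together as one complex. The barrier belongs to a single starting conformer. Thermal terms stem from the potential without the correction.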